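Which groups sit on and next to the reacting atoms of `CCOC(=O)c1ccc([C:4]2=[CH:10][C:2](=[O:6])[C:3](=[O:9])[O:8]2)cc1>>CCOC(=O)c1ccc([C:4]([CH:10]=[C:2]=[O:6])=[O:8])cc1.[C-:3]#[O+:9]`? C4 bears a phenyl ring, and that ring carries an ethyl ester group para to C4. C10 bears one hydrogen. C2 bears the carbonyl oxygen O6, and C3 bears the carbonyl oxygen O9. C2 and C3 are bonded to each other, and the two carbonyl groups stand next to each other. O8 is bonded to both C3 and C4.

How are these atoms linked in the reactant? Five atoms make up the ring of `CCOC(=O)c1ccc([C:4]2=[CH:10][C:2](=[O:6])[C:3](=[O:9])[O:8]2)cc1`: C4, C10, C2, C3 and O8. C4 and C10 share the double bond of this ring, and C3 with O9 and O8 forms a cyclic ester.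

The step drawn here, read from left to right, is a loss of carbon monoxide from a furan-2,3-dione to an alpha-oxoketene.

Which bonds are lost? Two bonds break: O8-C3 and C3-C2. These are the two ring bonds at C3. The ring is open, and C3 departs with O9 alone. C3-O9, a double bond in the reactant, is a triple bond in `[C-:3]#[O+:9]`, drawn with a formal negative charge on C3 and a formal positive charge on O9.

What becomes of the atoms that stay? O8-C4 rises to a double bond. C10-C4 drops to a single bond. C2-C10 rises to a double bond. C2-O6 is drawn as a double bond on both sides. The open chain of `CCOC(=O)c1ccc([C:4](=[O:8])[CH:10]=[C:2]=[O:6])cc1` has a new ketone at C4, still bearing the phenyl ring, and C2 now bears two double bonds, the ketene end of the chain. C10 keeps its hydrogen, and the ester group keeps all its bonds as drawn.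

Electronic energies in the gas phase, barriers from the reactant at its lowest located minimum; both levels on geometries from B3LYP-D3(BJ)/def2-SVP.

The barrier of this step: 28.4 kcal/mol at B3LYP-D3(BJ)/def2-SVP; 25.3 kcal/mol at B3LYP-D3(BJ)/def2-TZVP; the move, -3.1 kcal/mol. Its class, 219 steps computed alike, has a median of -3.4 kcal/mol for that change, with eight of ten from -4.3 kcal/mol to -2.9 kcal/mol: this step lies inside that span. Add the class's median to a barrier at B3LYP-D3(BJ)/def2-SVP: in eight of ten or more of these steps the sum lay within 0.9 kcal/mol of the barrier at B3LYP-D3(BJ)/def2-TZVP; on a next step of the class allow for as much. Tried on this step: 25.0 kcal/mol expected, 25.3 kcal/mol found at B3LYP-D3(BJ)/def2-TZVP: off by 0.3 kcal/mol, inside the allowance.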